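`COC(OC)[C:1]1=[CH:3][CH2:8][C:9](=O)[O:7][CH2:5]1`

Bonds to break: C8-C9 and C5-O7. No link forms between atoms that were apart in the reactant; what gets made is three double bonds out of single ones, as C8-C3 rises to a double bond, C1-C5 rises to a double bond and O7-C9 rises to a double bond, while C3-C1 drops to a single bond. The whole thing as drawn: `COC(OC)[C:1]1=[CH:3][CH2:8][C:9](=O)[O:7][CH2:5]1>>COC(OC)[C:1]([CH:3]=[CH2:8])=[CH2:5].O=[C:9]=[O:7]`.

The reactant, `COC(OC)[C:1]1=[CH:3][CH2:8][C:9](=O)[O:7][CH2:5]1`, is a six-membered ring of five carbons and one oxygen. Going round it: C1 carries the one substituent and is double-bonded to C3; C3 has one hydrogen and is joined to C8, a methylene; C8 is joined to C9, the carbonyl carbon of the ring ester group; C9 is joined to the ring oxygen O7; O7 is joined to C5, a second methylene; and C5 is joined back to C1.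

The substituent is a dimethoxymethyl group: one carbon with a hydrogen and two methoxy groups, attached at C1. None of its carbon-oxygen bonds is among the ones that change. C3, C8 and C5 carry only hydrogens. The carbonyl oxygen stays on C9.

One molecule goes in and two come out. One is carbon dioxide, `O=[C:9]=[O:7]`, made of C9, O7 and the carbonyl oxygen. The other is the diene `[CH2:8]=[CH:3][C:1](=[CH2:5])C(OC)OC`: a chain of four carbons running C5, C1, C3, C8, with methylene ends at C5 and C8, and C3 still carrying its one hydrogen. The dimethoxymethyl group stays on C1, now an inner carbon of the diene, with both methoxy groups intact.

34 reactions that we have computed ourselves make up a card of this reaction's class: each, as drawn, a retro-hetero-Diels-Alder loss of carbon dioxide from a 3,6-dihydro-2-pyranone to a diene, each with a path that joins its two ends; all of them start from a 3,6-dihydro-2-pyranone with a group at position 5. Energies are electronic energies at ωB97M-V/def2-TZVP//B3LYP-D3(BJ)/def2-SVP in the gas phase; a barrier counts from the minimum at the reactant end of the path. Eight of ten barriers of the card lie between 44.6 kcal/mol and 47.2 kcal/mol; the median is 46.3 kcal/mol. With each member left out in turn, the median of the others misses its barrier by 0.8 kcal/mol on the mean and comes within two kcal/mol for 85% of them. Made without this reaction, the estimate is 46.3 kcal/mol. Its calculated barrier is 44.4 kcal/mol. This barrier lies under the lower end of the span in which eight of ten of the card's barriers lie. The estimate missed by 1.9 kcal/mol, too high; that is larger than the card's mean error of 0.8 kcal/mol. At the saddle point, for C8-C9 the card's middle eight tenths run from 1.77 Å to 1.82 Å, the card's estimate is 1.79 Å, the calculated length 1.77 Å; for C5-O7 the card's middle eight tenths run from 2.13 Å to 2.18 Å, the card's estimate is 2.16 Å, the calculated length 2.18 Å. By how far its bonds have changed, this is a central transition state.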